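Let us start with what is on the board. The reactant is `CC(C)=C(O)/C(O)=C\N`, and with labels it reads `C[C:8](C)=[C:4]([OH:9])/[C:2](O)=C\N`. C8 carries two methyl groups and is drawn with a double bond to C4. C4 bears the hydroxyl oxygen O9 and is joined to C2. C2 carries a hydroxyl group of its own and is doubly bonded to a carbon that holds the amino group. The product is `[H]/[O+:9]=[C-:4]\[C:8](C)(C)/[C:2](O)=C\N`. There C8 has four carbon neighbours, the two methyl groups, C4 and C2, and C4 keeps only C8 and O9. So C2-C8 forms and C4-C2 breaks. The carbon C2, with everything hanging on it, moves from one end of the drawn double bond to the other. C2, C4 and C8 make a ring of three atoms at the transition state, and O9 stands outside that ring.

What would one say from the drawings alone? The forecaster reasoned that this is the reverse of a carbene pulling a neighbouring group onto itself to give an alkene. It reasoned that giving up the double bond and the conjugation should be costly, and that the hydroxyl group on C4 and the bridging ability of the migrating fragment would not make up for it. The forecaster thought that the reverse shift should need only a small push, so the forward barrier was expected to be the energy of reaction plus a small increment. From that cost the forecaster inferred that the transition state should be late. As to sequence, the forecaster argued that the old C4-C2 bond would lengthen before C2-C8 closes. It pictured the whole motion as one stage, a single bridging passage that should show no plateau.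

Now we walk along the computed path. Two conventions before any number goes on the board. For energies: unless something else is named, an energy here is an electronic energy at B3LYP-D3(BJ)/def2-SVP in the gas phase, and a barrier is counted from the minimum at the reactant end of the path. For the bonds: by bond order is meant the Wiberg bond order in the IAO basis, by charge the IAO charge.

We look at the three-atom ring where the energy peaks, and at how C2 is held by its two partners there: at 38% of the stretch of the path in which the bonds change the electronic energy at B3LYP-D3(BJ)/def2-SVP in the gas phase is 62.4 kcal/mol above the minimum at the reactant end of the path, with C2-C8 at 1.79 Å (bond order 0.54), C4-C2 at 1.56 Å (0.81). This is the saddle point, and the climb to it is a barrier in electronic energy above the minimum at the reactant end of the path at B3LYP-D3(BJ)/def2-SVP in the gas phase that comes to 62.4 kcal/mol. Beside it we write the single-point check on the same geometry, a barrier in electronic energy above the minimum at the reactant end of the path at ωB97M-V/def2-TZVP//B3LYP-D3(BJ)/def2-SVP in the gas phase that comes to 63.3 kcal/mol. On the height, then, the blind forecast of 58.0 kcal/mol for the barrier in electronic energy above the minimum at the reactant end of the path at B3LYP-D3(BJ)/def2-SVP in the gas phase was 4.4 kcal/mol too low.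

Where along the bond changes does that saddle point sit? The blind forecast that the transition state would be late does not hold: judged by how far the bond changes have come, the transition state is central.

Next we ask which of the two bonds to C2 moves ahead of the other. C2-C8 is half changed at 35% of the stretch of the path in which the bonds change, and C4-C2 is half changed at 59% of that stretch. Regarding the sequence, the blind forecast that C4-C2 would change before C2-C8 along the path does not hold: along the path C4-C2 lags behind C2-C8.

What remains is the far end of the stretch, where we look once again at the two distances from C2 and at the energy that is left: at 99% of the stretch of the path in which the bonds change the electronic energy at B3LYP-D3(BJ)/def2-SVP in the gas phase is 55.0 kcal/mol above the minimum at the reactant end of the path, with C2-C8 at 1.54 Å (bond order 0.91), C4-C2 at 2.18 Å (0.15). For the form of the path as a whole, the blind forecast that the path would run in one stage does not hold: the path runs in two stages through a single transition state, with no minimum between them.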